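Question: which number is "the barrier" of the step `C[C@@:6]1(Oc2ccccc2)[CH:5]=[CH:3][C:4]1=O>>C/[C:6](Oc1ccccc1)=[CH:5]\[CH:3]=[C:4]=O`?

The reactant holds a four-membered ring with a carbonyl group. C6 carries a methyl group and a phenoxy group, and it is bonded to the carbonyl carbon C4. C5 and C3 share the ring double bond, and C3 is bonded to C4. As drawn, C4-C6 breaks, which opens the ring. C4-C3 rises to a double bond, C5-C6 rises to a double bond, and C3-C5 drops to a single bond. In the product, C4 stands between C3 and the oxygen with a double bond to each. The methyl and phenoxy groups stay on C6, and the drawing shows no change in their bonds to it.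

As drawn, from left to right, this step is an electrocyclic ring opening of a cyclobutenone to a vinylketene.

How high is the saddle point of this step, and how does that height depend on the kind of energy and on the level? What follows is electronic energy at ωB97M-V/def2-TZVP on geometries from B3LYP-D3(BJ)/def2-SVP in the gas phase wherever nothing else is named, with each barrier counted from the reactant at its lowest located minimum. On that footing the step faces a 27.0 kcal/mol barrier above the reactant at its lowest located minimum, in electronic energy at ωB97M-V/def2-TZVP//B3LYP-D3(BJ)/def2-SVP in the gas phase.

The kinds of energy come next, one at a time. The first correction brings a 25.3 kcal/mol barrier above the reactant at its lowest located minimum, in electronic energy with zero-point energy at ωB97M-V/def2-TZVP//B3LYP-D3(BJ)/def2-SVP in the gas phase. The next entry is a 25.3 kcal/mol barrier above the reactant at its lowest located minimum, in enthalpy at ωB97M-V/def2-TZVP//B3LYP-D3(BJ)/def2-SVP in the gas phase. What becomes of the barrier as a free energy? The calculation returns a 24.8 kcal/mol barrier above the reactant at its lowest located minimum, in free energy (harmonic, 1 atm) at ωB97M-V/def2-TZVP//B3LYP-D3(BJ)/def2-SVP in the gas phase. And the treatment of the low modes? That choice yields a 25.1 kcal/mol barrier above the reactant at its lowest located minimum, in free energy (low modes after Grimme, 1 atm) at ωB97M-V/def2-TZVP//B3LYP-D3(BJ)/def2-SVP in the gas phase.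

The standard state comes last. The standard state of a free energy names the reference concentration or pressure to which each species is referred, and for a dissolved species this is a fixed molar concentration. On the molar reference the two free energies stand as a 24.8 kcal/mol barrier above the reactant at its lowest located minimum, in free energy (harmonic, 1 M) at ωB97M-V/def2-TZVP//B3LYP-D3(BJ)/def2-SVP in the gas phase and a 25.1 kcal/mol barrier above the reactant at its lowest located minimum, in free energy (low modes after Grimme, 1 M) at ωB97M-V/def2-TZVP//B3LYP-D3(BJ)/def2-SVP in the gas phase.

What happens when the method changes and the structures stay fixed? Level after level on the same structures (the saddle point and the minima on both sides, from B3LYP-D3(BJ)/def2-SVP), the barrier in electronic energy above the reactant at its lowest located minimum in the gas phase reads 23.4 kcal/mol at B3LYP-D3(BJ)/def2-SVP, 23.5 kcal/mol at B3LYP/6-31G(d), 27.1 kcal/mol at M06-2X/6-31G(d), 24.4 kcal/mol at PBE0-D3(BJ)/def2-TZVP and 27.0 kcal/mol at ωB97M-V/def2-TZVP. From B3LYP-D3(BJ)/def2-SVP to B3LYP/6-31G(d)//B3LYP-D3(BJ)/def2-SVP the barrier, counted from the reactant at its lowest located minimum, moves by 0.1 kcal/mol, which counts as about the same; both barriers are in electronic energy in the gas phase. From B3LYP-D3(BJ)/def2-SVP to M06-2X/6-31G(d)//B3LYP-D3(BJ)/def2-SVP the barrier, counted from the reactant at its lowest located minimum, rises by 3.7 kcal/mol; both barriers are in electronic energy in the gas phase.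

Where does the step lead? The step has a -3.7 kcal/mol reaction energy between the minima at the two ends of the path, in electronic energy at ωB97M-V/def2-TZVP//B3LYP-D3(BJ)/def2-SVP in the gas phase. It also has a -6.8 kcal/mol reaction energy between the minima at the two ends of the path, in electronic energy at B3LYP-D3(BJ)/def2-SVP in the gas phase.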